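Start with the groups on the reacting atoms, as you can read them in the drawing: `O=c1o[cH:8][cH:1][cH:5][cH:6]1.N#Cc1cccc([CH:3]=[CH2:7])c1>>N#Cc1cccc([C@H:3]2[C@H:8]3OC(=O)[C@H:6]([CH:5]=[CH:1]3)[CH2:7]2)c1`. The step drawn here, read from left to right, is a Diels-Alder reaction of a 2-pyrone with an alkene. What do you see on the left? One partner is a pyrone, a six-membered cyclic ester. Its C8 carries one hydrogen and stands next to the ring oxygen, while C6 carries one hydrogen and stands next to the carbonyl carbon. Between these two ends lie C1 and C5, each with one hydrogen. The other partner is a styrene. Its C3 carries one hydrogen and the aryl ring, and C7 is the methylene end. On that aryl ring, a cyano group stands meta to C3.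

And on the right? You have one molecule, a bicyclic lactone. Which bonds are new? C6-C7 forms, joining the carbon beside the carbonyl carbon to the methylene end. C8-C3 forms, joining the carbon beside the ring oxygen to the carbon that bears the aryl ring. Which bonds are gone? As drawn, no two bonded atoms lose their link. C6-C5 drops to a single bond, C1-C8 drops to a single bond, C7-C3 drops to a single bond, and C5-C1 rises to a double bond. What links C8 and C6 in the product? Three bridges do: the ring oxygen with the carbonyl carbon, the alkene carbons C1 and C5, and the saturated carbons C3 and C7. C8 now carries the ring oxygen, and C3 keeps its aryl ring.

Electronic energies in the gas phase are used throughout; one set of geometries, optimised at B3LYP-D3(BJ)/def2-SVP, serves both levels; reaction energies are differences between the separate, relaxed molecules of the two sides. This step's reaction energy reads -25.2 kcal/mol at M06-2X/def2-TZVP and -29.1 kcal/mol at ωB97M-V/def2-TZVP, a shift of -3.9 kcal/mol. Over 317 counted steps of this class, the shift has a median of -4.1 kcal/mol, eight of ten from -4.7 kcal/mol to -3.5 kcal/mol; among those counted, this step lies inside that span. With a further step of this class in hand, the reaction energy at ωB97M-V/def2-TZVP is estimated as the one at M06-2X/def2-TZVP less 4.1 kcal/mol; the margin is 0.6 kcal/mol (how far the span above reaches from its median); such a margin covers the move from one level to the other and says nothing of the error left at the second. This step by the rule: -25.2 kcal/mol less 4.1 kcal/mol comes to -29.3 kcal/mol; the value computed at ωB97M-V/def2-TZVP is -29.1 kcal/mol; 0.2 kcal/mol apart, inside the margin.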